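The forecaster reasoned from `c1cc([C:1](=[O:2])[CH2:6][B:9]2OCCCO2)ccn1>>c1cc([C:1]([O:2][B:9]2OCCCO2)=[CH2:6])ccn1` that boron should want to leave carbon for oxygen. As drawn, from left to right, this step is a 1,3-shift of boron from carbon to oxygen in an alpha-boryl ketone.

Read off the drawing, B9 is bonded to two oxygens and to C6, the methylene carbon attached to the carbonyl carbon C1. One six-membered ring holds the boron, those two oxygens and three carbons. A pyridine ring is attached to C1. B9-C6 breaks and B9-O2 forms. In the same step C1-O2 drops to a single bond and C6-C1 rises to a double bond.

The forecaster reasoned that the bond boron makes to oxygen should be much stronger than the one it makes to carbon, so the step should be clearly downhill. The forecaster argued that the two ring oxygens should feed lone pairs into the empty boron orbital and blunt its Lewis acidity. It reasoned that this should weaken the pull between the carbonyl oxygen and boron and raise the barrier. The forecaster guessed a figure for the barrier from that balance of a blunted boron and a strongly downhill shift. The forecaster reasoned that a downhill step should have a transition state that resembles the reactant. It pictured boron roughly equidistant from C6 and O2. The carbonyl group should be only partly converted at that point. The forecaster concluded that the transition state should be early and guessed a length for each of the two bonds.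

Now the calculation. It locates a saddle point with a single imaginary frequency of 415i cm-1. B9-C6 makes up 72% of the stretching of the two forming and breaking bonds in the imaginary mode, and B9-O2 makes up 28% of the stretching of the two forming and breaking bonds in the imaginary mode. The breaking bond begins as B9-C6 at 1.58 Å at the reactant end of the path and stands as B9-C6 at 1.81 Å at the transition state. The forecast of 2.02 Å for B9-C6 proved 0.21 Å too long. On the oxygen side, the optimised product has B9-O2 at 1.37 Å at the product end of the path, and the saddle point has B9-O2 at 1.59 Å at the transition state. The forecast of 1.98 Å for B9-O2 proved 0.39 Å too long.

For the bonding itself, by bond order is meant the Wiberg bond order in the IAO basis, by charge the IAO charge, at B3LYP-D3(BJ)/def2-SVP. The saddle point has a B9-O2 bond order of 0.63 at the transition state and a B9-C6 bond order of 0.60. The other two bonds show a C6-C1 bond order of 1.21 and a C1-O2 bond order of 1.41. For charge, the reactant has -0.40 e on O2 at the reactant end of the path and the saddle point has -0.34 e on O2 at the transition state. At boron, the reactant has 0.49 e on B9 at the reactant end of the path and the saddle point has 0.53 e on B9 at the transition state. B9-O2 has covered 58% of the way to its product bond order, and B9-C6 has covered 36% of the way to its product bond order. The two forming and breaking bonds have made 47% of their change in bond order on average.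

Now the place of the saddle point along the path. The blind forecast that the transition state would be early does not hold: the saddle point is central. B9-O2 is further along than B9-C6 at the transition state.

That leaves the energy of the step. Unless something else is named, an energy here is an electronic energy at ωB97M-V/def2-TZVP on geometries from B3LYP-D3(BJ)/def2-SVP in the gas phase and a barrier is counted from the reactant at its lowest located minimum. For the whole step the calculation gives a reaction energy of -10.3 kcal/mol between the reactant and the product, each at its lowest located minimum, in electronic energy at ωB97M-V/def2-TZVP//B3LYP-D3(BJ)/def2-SVP in the gas phase. Solvent comes next: the barrier, counted from the reactant at its lowest located minimum, moves by 0.9 kcal/mol on the way from the gas phase into the SMD (solvation model based on density) continuum model of acetonitrile, at B3LYP-D3(BJ)/def2-SVP, in electronic energy: the two values count as about the same. The barrier, counted from the reactant at its lowest located minimum, moves by 0.7 kcal/mol on the way from the gas phase into the SMD (solvation model based on density) continuum model of toluene, at B3LYP-D3(BJ)/def2-SVP, in electronic energy: the two values count as about the same. The height of the climb itself comes at the end. Level after level on the same structures (the saddle point and the minima on both sides, from B3LYP-D3(BJ)/def2-SVP), the barrier in electronic energy above the reactant at its lowest located minimum in the gas phase reads 28.9 kcal/mol at B3LYP-D3(BJ)/def2-SVP, 28.2 kcal/mol at B3LYP/6-31G(d), 28.7 kcal/mol at M06-2X/6-311+G(d,p), 29.4 kcal/mol at ωB97X-D/def2-TZVP and 27.5 kcal/mol at ωB97M-V/def2-TZVP. The blind forecast of 19.0 kcal/mol for the barrier in electronic energy above the reactant at its lowest located minimum at ωB97M-V/def2-TZVP//B3LYP-D3(BJ)/def2-SVP in the gas phase proved 8.5 kcal/mol too low.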